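I begin with the bonds that form and break, and I need the drawing for that. `Fc1ccc([C:1](COc2ccccc2Br)=[O:6])c(F)c1.[RuH2:4]<-1<-2(<-[C-]#[O+])<-[P](CC[NH:5]2CC[P]1(C)C)(C)C>>Fc1ccc([C@H:1](COc2ccccc2Br)[O-:6])c(F)c1.[RuH+:4]<-1<-2(<-[NH:5](CC[P]1(C)C)CC[P]2(C)C)<-[C-]#[O+]`. As the drawing has it, C1-H4 forms, and Ru4-H4 breaks. What happens here is the shift of a hydride from a pincer complex of ruthenium to a carbonyl group, as far as the ion pair. The two drawn molecules lie together as one complex at the start. The energies and coordinates were computed with OrbMol v2 (a neural network potential). I read the metal first. At the start Ru4 holds carbon monoxide and an amine pincer with two dimethylphosphino arms. Ru4 also holds H4 and a second hydride. N5 carries H5. C1 bears O6, a difluorophenyl ring and a methylene group that ends in a bromophenoxy group.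

The forecaster had the drawing, the kind of step, the method and a note on the starting form, and no number. The forecaster judged that the hydrides on the metal weakened each other's bonds, and that the strong phosphine donors left H4 readier still to go, with the carbon monoxide withdrawing a little. It reasoned that the difluorinated ring and the aryloxy group made C1 more electrophilic, while the ortho fluorine and the ether oxygen helped to stabilise the growing alkoxide. It expected H5 to hydrogen-bond to O6 from the start and to tighten as charge built, and it took this as the main help to the transfer. It expected a low barrier, though above a purely electronic view, as the start was a well-bound minimum and charges had to part in the gas phase. It judged that parting the charges cost energy, yet the contact between H5 and O6 and the vacant site on the metal kept the alkoxide near, leaving the end only a little above the start. It reasoned that a step this even and slightly uphill had a central to slightly late saddle, with H4 staying near the metal until late.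

I turn to the energies. OrbMol v2 was fitted to ωB97M-V/def2-TZVPD, and a small network taught at that level on similar steps corrected its electronic energies. The electronic energies include no zero-point energy, while a hydrogen moves in this step. Counting starts at the starting form, with gas-phase electronic energy. I find a 3.6 kcal/mol barrier. Just one starting arrangement and conformer of the partners was followed. On the barrier the forecaster said 8.0 kcal/mol, which is 4.4 kcal/mol too high. The second minimum sits 4.4 kcal/mol below the first. For the end minus the start the guess came to 2.0 kcal/mol, 6.4 kcal/mol too high. The final form faces an activation barrier of 8.0 kcal/mol for the way back.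

Now the moving hydrogen. C1-H4 reads 1.71 Å at the top of the barrier. The forecast of 1.60 Å for C1-H4 at the saddle proved 0.11 Å too short. Ru4-H4 is 1.73 Å at the top of the barrier. For Ru4-H4 at the saddle the forecast was 1.88 Å, 0.15 Å too long. At the top of the barrier the angle Ru4-H4-C1 comes to 148°. Next I check H5. At the top of the barrier O6···H5 is 2.31 Å. N5-H5 measures 1.02 Å at the top of the barrier. The angle N5-H5-O6 is 124° at the top of the barrier. I glance at the remaining frame. O6-C1 is 1.24 Å at the top of the barrier. Ru4-N5 is 2.20 Å at the top of the barrier. Then I follow the step to its finish. The step ends at an ion pair, in which O6 is held by H5 on N5. At the end H4 still bridges to Ru4, a contact that is not drawn. No bond lengths are given for the start and the end, as too few were checked.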